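`CC[C:6](=[O:3])/[CH:7]=[C:2](/C)[O:1][C:4](=O)OC>>CC/[C:6]([O:3][C:4](=O)OC)=[CH:7]/[C:2](C)=[O:1]`

`CC[C:6](=[O:3])/[CH:7]=[C:2](/C)[O:1][C:4](=O)SC>>CC/[C:6]([O:3][C:4](=O)SC)=[CH:7]/[C:2](C)=[O:1]`

Each of the two reactions drawn here, read from left to right, is a 1,5-shift of an acyl group between the two oxygens of an enol ester of a 1,3-dicarbonyl compound.

The same six-carbon chain carries both reactions, in the methoxy member and in the methylthio member. At one end, C6 is a ketone carbon: it holds an ethyl group and is double-bonded to O3. C7 carries one hydrogen and links C6 to C2, and C7-C2 is drawn as a double bond. C2 holds a methyl group and O1, and O1 is bonded to the acyl carbon C4, which has its own carbonyl oxygen.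

In both members the O3-C4 bond forms and the O1-C4 bond breaks, which moves the acyl group from O1 to O3. Along the chain, C6-C7 rises to a double bond and C2-O1 rises to a double bond, while O3-C6 drops to a single bond and C7-C2 drops to a single bond.

The one group that is changed sits directly on C4, the atom that gains one bond and loses another: a methoxy group in the methoxy member, a methylthio group in the methylthio member.

Each product is again an enol ester. C2 is now the ketone carbon, with its methyl group, and C6 holds the ethyl group and the acylated O3.

The kind of energy and the medium stay the same throughout: electronic energy, in the gas phase; gaps of 1.0 kcal/mol or less are left uncalled; either member's barrier starts from the reactant at its lowest located minimum; no structure is optimised anew for either level: the geometries are those of B3LYP-D3(BJ)/def2-SVP. At B3LYP/def2-SVP the calculation gives 17.7 kcal/mol for the methoxy member and 18.0 kcal/mol for the methylthio member; with 0.3 kcal/mol between the two, the barriers are too close to call. At B3LYP-D3(BJ)/def2-SVP the barrier is 17.1 kcal/mol for the methoxy member and 18.4 kcal/mol for the methylthio member; between the two lies a gap of 1.3 kcal/mol, the methoxy member being the lower. Going from B3LYP/def2-SVP to B3LYP-D3(BJ)/def2-SVP, the barrier of the methoxy member moves by -0.6 kcal/mol, that of the methylthio member by +0.4 kcal/mol; the gap between the two, counted as the methylthio member's barrier less the methoxy member's, changes from +0.3 kcal/mol to +1.3 kcal/mol, by 1.0 kcal/mol. For the 311 pairs counted in this class, which 235 reactions make up, a barrier's move has a median size of 0.6 kcal/mol, a gap's move one of 0.2 kcal/mol, and eight of ten gaps move by no more than 1.0 kcal/mol; where the gap is called at B3LYP/def2-SVP, in 179 pairs, the order holds at B3LYP-D3(BJ)/def2-SVP in 159, turns in none and is too close to call in 20; this pair is one of those counted. Turning to a further pair of the class, what the gap is at B3LYP/def2-SVP serves as the estimate at B3LYP-D3(BJ)/def2-SVP, and eight of ten stay within 1.0 kcal/mol of that; the barriers themselves move at least twice as far: 0.6 kcal/mol in the median against 0.2 kcal/mol; none of these numbers says how accurate either level is. This pair's gap moves by 1.0 kcal/mol, within the allowance of 1.0 kcal/mol; the order of the two is too close to call at B3LYP/def2-SVP and called at B3LYP-D3(BJ)/def2-SVP, with the methoxy member the lower.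

How often such an estimate holds was counted on some computed cases of the class; for further cases it may hold less often.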